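`[F:3][C:8][F:1].CC(C)(C)[C:9]#[C:4]c1ccccc1`

I start with what is drawn. C8 carries two fluorines, F3 and F1, and nothing else. C4 bears a phenyl group. C9 bears a tert-butyl group. C4 and C9 share a triple bond. I write the step down: `[F:3][C:8][F:1].CC(C)(C)[C:9]#[C:4]c1ccccc1>>CC(C)(C)[C:9]1=[C:4](c2ccccc2)[C@@:8]1([F:3])[F:1]`. The step drawn here, read from left to right, is an addition of a singlet carbene to an alkyne (a cyclopropene forms). Two bonds form, C8-C9 and C8-C4. The product holds a three-membered ring. C9 and C4 are drawn with a double bond there.

Before any number, I take the forecaster's reasoning. The forecaster reasoned that the fluorine lone pairs stabilise the free carbene. That should raise the barrier and should make the addition less downhill. The forecaster judged the carbene electrophilic, and it expected the phenyl and tert-butyl groups to enrich the triple bond. The tert-butyl group should hinder the approach. The forecaster reasoned that closing a small ring around a double bond would temper the driving force. The phenyl group's conjugation with the remaining double bond should help the product. The forecaster concluded that the step would have a real barrier and would be exothermic.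

Now I need energies. The level is ωB97M-V/def2-TZVP//B3LYP-D3(BJ)/def2-SVP in the gas phase and the energies are given in electronic energy, unless something else is named; a barrier is counted from the separated molecules. I begin with the bare saddle point. The calculation gives a barrier in electronic energy above the separated molecules at ωB97M-V/def2-TZVP//B3LYP-D3(BJ)/def2-SVP in the gas phase that comes to 3.7 kcal/mol. On the height of this climb, the blind forecast of 13.0 kcal/mol for the barrier in electronic energy above the separated molecules at ωB97M-V/def2-TZVP//B3LYP-D3(BJ)/def2-SVP in the gas phase lies 9.3 kcal/mol over the calculated value.

I go on through the kinds of energy, one at a time. Zero-point energy is the vibrational energy that a molecule keeps even in its lowest state. Adding it brings a barrier in electronic energy with zero-point energy above the separated molecules at ωB97M-V/def2-TZVP//B3LYP-D3(BJ)/def2-SVP in the gas phase that comes to 4.5 kcal/mol. Enthalpy is my next stop, with a barrier in enthalpy above the separated molecules at ωB97M-V/def2-TZVP//B3LYP-D3(BJ)/def2-SVP in the gas phase that comes to 4.2 kcal/mol. Free energy brings a barrier in free energy (harmonic, 1 atm) above the separated molecules at ωB97M-V/def2-TZVP//B3LYP-D3(BJ)/def2-SVP in the gas phase that comes to 15.5 kcal/mol. Changing the standard state gives a barrier in free energy (harmonic, 1 M) above the separated molecules at ωB97M-V/def2-TZVP//B3LYP-D3(BJ)/def2-SVP in the gas phase that comes to 13.6 kcal/mol. I now treat the low modes differently, and that yields a barrier in free energy (low modes after Grimme, 1 atm) above the separated molecules at ωB97M-V/def2-TZVP//B3LYP-D3(BJ)/def2-SVP in the gas phase that comes to 16.6 kcal/mol. Both changes at once give a barrier in free energy (low modes after Grimme, 1 M) above the separated molecules at ωB97M-V/def2-TZVP//B3LYP-D3(BJ)/def2-SVP in the gas phase that comes to 14.7 kcal/mol.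

Next I move the zero. I count from the complex of the two partners now. There I find a barrier in electronic energy above the complex of the two partners at ωB97M-V/def2-TZVP//B3LYP-D3(BJ)/def2-SVP in the gas phase that comes to 7.6 kcal/mol. I stay at that complex and switch the kind of energy. The climb comes to a barrier in free energy (low modes after Grimme, 1 M) above the complex of the two partners at ωB97M-V/def2-TZVP//B3LYP-D3(BJ)/def2-SVP in the gas phase that comes to 8.5 kcal/mol.

Last, I ask where the step leads. The step delivers a -52.7 kcal/mol reaction energy in electronic energy between the separate, relaxed molecules of the two sides at ωB97M-V/def2-TZVP//B3LYP-D3(BJ)/def2-SVP in the gas phase. The blind forecast of -33.0 kcal/mol for the reaction energy in electronic energy between the separate, relaxed molecules of the two sides at ωB97M-V/def2-TZVP//B3LYP-D3(BJ)/def2-SVP in the gas phase lies 19.7 kcal/mol over the calculated value. The path shows a -48.8 kcal/mol reaction energy in electronic energy between the minima at the two ends of the path at ωB97M-V/def2-TZVP//B3LYP-D3(BJ)/def2-SVP in the gas phase. I also note a -52.6 kcal/mol reaction energy in electronic energy between the minima at the two ends of the path at B3LYP-D3(BJ)/def2-SVP in the gas phase.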